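Let us start with the bonds, and you can follow them on the labelled reaction `Cl[C:4]1=[CH:9][CH:7]=[CH:8]C1.CNC(=O)[CH:1]=[CH2:6]>>CNC(=O)[C@@H:1]1[C@H:8]2C[C@:4](Cl)([CH:9]=[CH:7]2)[CH2:6]1`. C4-C6 forms and C8-C1 forms. These are the two new links between the chlorinated ring `Cl[C:4]1=[CH:9][CH:7]=[CH:8]C1` and the amide `CNC(=O)[CH:1]=[CH2:6]`. Inside the ring, C4-C9 drops to a single bond, C7-C8 drops to a single bond, and C9-C7 rises to a double bond. In the amide, C6-C1 drops to a single bond. What do the reacting atoms make at the saddle point? A ring of six atoms, endo, with the amide carbonyl group s-cis to the C6-C1 double bond. Note where the groups stand: the chlorine is on C4, and the amide group is on C1. The product is `CNC(=O)[C@H]1C[C@@]2(Cl)C=C[C@@H]1C2`.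

Now you ask how high the barrier is. Is there only one number for it? What happens to it when the geometries are kept and the level is changed, or when a solvent model is put around the molecules? To speak of any energy you need a convention: the level is ωB97M-V/def2-TZVP//B3LYP-D3(BJ)/def2-SVP in the gas phase and the energies are given in electronic energy, unless something else is named; a barrier is counted from the separated molecules.

For this saddle point the calculation gives a 13.6 kcal/mol barrier in electronic energy above the separated molecules at ωB97M-V/def2-TZVP//B3LYP-D3(BJ)/def2-SVP in the gas phase.

What do the other levels make of the same structures? Side by side, with the saddle point and the minima on both sides kept as optimised at B3LYP-D3(BJ)/def2-SVP, the barrier in electronic energy above the separated molecules in the gas phase comes to 8.0 kcal/mol at B3LYP-D3(BJ)/def2-SVP, 12.4 kcal/mol at B3LYP-D3(BJ)/def2-TZVP, 11.0 kcal/mol at M06-2X/6-311+G(d,p), 9.8 kcal/mol at M06-2X/6-31G(d) and 13.6 kcal/mol at ωB97M-V/def2-TZVP.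

You can also read each one against the level of the geometry itself. For the same functional, going from B3LYP-D3(BJ)/def2-SVP to B3LYP-D3(BJ)/def2-TZVP//B3LYP-D3(BJ)/def2-SVP, in electronic energy in the gas phase, raises the barrier, counted from the separated molecules, by 4.4 kcal/mol. With the other functional, going from B3LYP-D3(BJ)/def2-SVP to M06-2X/6-311+G(d,p)//B3LYP-D3(BJ)/def2-SVP, in electronic energy in the gas phase, raises the barrier, counted from the separated molecules, by 3.0 kcal/mol. In its second basis, going from B3LYP-D3(BJ)/def2-SVP to M06-2X/6-31G(d)//B3LYP-D3(BJ)/def2-SVP, in electronic energy in the gas phase, raises the barrier, counted from the separated molecules, by 1.8 kcal/mol.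

And the medium? Take toluene to begin with: going from the gas phase to a conductor-like polarizable continuum model of toluene at B3LYP-D3(BJ)/def2-SVP, in electronic energy, moves the barrier, counted from the separated molecules, by 0.7 kcal/mol, which counts as about the same. With the second model of that solvent, going from the gas phase to the SMD (solvation model based on density) continuum model of toluene at B3LYP-D3(BJ)/def2-SVP, in electronic energy, raises the barrier, counted from the separated molecules, by 1.5 kcal/mol. Then acetonitrile: going from the gas phase to a conductor-like polarizable continuum model of acetonitrile at B3LYP-D3(BJ)/def2-SVP, in electronic energy, raises the barrier, counted from the separated molecules, by 1.2 kcal/mol. Finally, going from the gas phase to the SMD (solvation model based on density) continuum model of acetonitrile at B3LYP-D3(BJ)/def2-SVP, in electronic energy, raises the barrier, counted from the separated molecules, by 1.6 kcal/mol.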